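Which bonds have to be made and broken in `O=[C:1]1[CH2:2]/[C:6](=C/c2ncco2)[O:9]1>>O=[C:1]=[O:9].C(c1ncco1)=[C:6]=[CH2:2]`? As drawn, from left to right, this step is a loss of carbon dioxide from a 4-alkylidene beta-lactone to an allene. Two bonds break, C2-C1 and O9-C6, and no new bond joins atoms that were apart. The reactant is a four-membered ring of C1, C2, C6 and O9. C1 is the carbonyl carbon of the lactone: it is bonded to O9 in the ring and, by a double bond, to an oxygen outside the ring. C2 is a methylene carbon between C1 and C6. What does C6 carry? Besides O9 and C2, it has a double bond leading out of the ring to a carbon with one hydrogen, and that carbon is joined to an oxazole ring through the ring carbon between nitrogen and oxygen. Where do the atoms end up? C1 and its two oxygens make carbon dioxide, and C1-O9 rises to a double bond. C2-C6 rises to a double bond in the allene, with C6 as its central carbon, C2 as its methylene end and the oxazole ring on the other end. Every structure stays as optimised in the gas phase; a solvent model changes the energy alone; every barrier here is an electronic energy at B3LYP-D3(BJ)/def2-SVP; the zero of every barrier is the reactant at its lowest located minimum. For this step a barrier of 51.7 kcal/mol in the gas phase stands beside one of 51.2 kcal/mol in a conductor-like polarizable continuum model of toluene: the change of medium shifts the barrier by -0.5 kcal/mol. In the class as counted, 60 steps, the shifts centre on a median of -1.1 kcal/mol, with eight of ten inside -1.9 kcal/mol to -0.2 kcal/mol; this step belongs to those counted and lies within that span. As for a further step of this class, the barrier in the gas phase less 1.1 kcal/mol serves as the estimate of the one in the conductor-like model of toluene, plus or minus 0.9 kcal/mol, the farthest that the span runs from its median; that margin is on the change of medium alone; the margin of this class is larger than half of its median shift (0.9 kcal/mol against 1.1 kcal/mol): in eight of ten counted steps the barrier shifts the same way, by -1.9 kcal/mol at one end and -0.2 kcal/mol at the other. Worked through for this step, 51.7 kcal/mol less 1.1 kcal/mol equals 50.6 kcal/mol; the barrier computed in the conductor-like model of toluene is 51.2 kcal/mol; the gap, 0.6 kcal/mol, lies inside the margin; with nothing taken off the gap would be 0.5 kcal/mol: on this step the rule does worse than leaving the barrier as it is.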